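What does it cost to make the one new bond in this step? Here is the reaction as drawn, and I want you to read it slowly: `O=C(c1cc(N(C)C)ccc1)Cc1[c:1]c(N(C[CH:5]=[CH2:4])C(c2ccc(O)cc2)=O)c(C)cc1>>C1N(C(=O)c2ccc(cc2)O)c2c(ccc(CC(=O)c3cc(ccc3)N(C)C)[c:1]2[CH2:4][CH:5]1)C`

The drawing shows an attack of an aryl radical on an allyl group that makes a six-membered ring.

Now, what changes? You can read it off the two sides. One bond forms, C4-C1, and no bond breaks as drawn. C4-C5 becomes a single bond. And where is the unpaired electron? On the left you find it on C1, a ring carbon with no hydrogen; on the right it sits on C5.

What are the neighbours of C1? One ring carbon bears the nitrogen, and the other bears a methylene linked to a ketone, whose other side is a ring with a dimethylamino group. That nitrogen carries the allyl group, with C5 as the inner alkene carbon and C4 as the terminal one, and also a hydroxybenzoyl group.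

Take the double bond: the calculation returns C4-C5 measuring 1.32 Å at the reactant end. How close is C4 to C1 at the saddle, and what has become of C4-C5 there? The optimised structure has C4-C1 measuring 2.36 Å in the transition state, beside C4-C5 measuring 1.34 Å at the saddle. And on the other side of the step? You find C4-C1 measuring 1.51 Å at the path's end, and C4-C5 at 1.49 Å at the path's product end.

So how high is the climb? For the energies, the zero is the minimum at the start of the path, with gas-phase free energy (low modes after Grimme, 298 K, 1 atm). The origin of both energies and geometries is a neural network potential named OrbMol v2. The step needs a 4.4 kcal/mol barrier. And where does it land? It comes out with a -37.5 kcal/mol reaction energy from one end of the path to the other. The path began from one starting conformer. The potential mimics ωB97M-V/def2-TZVPD.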